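In the azimine `CCOC(=O)[N-:7]/[N+:1](C)=[N:8]/C`, N7 carries the ethoxycarbonyl group and a formal negative charge. Its neighbour N1 carries a methyl group and a formal positive charge and is double-bonded to N8, which bears a methyl group of its own. In the partner `C[CH:5]=[CH2:6]`, C5 bears a methyl group and C6 is a methylene end. The whole step is drawn as `CCOC(=O)[N-:7]/[N+:1](C)=[N:8]/C.C[CH:5]=[CH2:6]>>CCOC(=O)[N:7]1[N:1](C)[N:8](C)[C@@H:5](C)[CH2:6]1`.

The step drawn here, read from left to right, is a 1,3-dipolar cycloaddition of an azimine to an alkene.

Two bonds form, N8-C5 and N7-C6. N8-N1 drops to a single bond, and C5-C6 drops to a single bond. The formal charges on N7 and N1 are gone in the product, which carries a five-membered ring of three nitrogen atoms and two carbon atoms. The saddle point of this step has the endo shape.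

How high is the barrier on the way to that ring? And what becomes of the number when the kind of energy, the level or the medium is changed?

For the figures that follow, the level is ωB97M-V/def2-TZVP//B3LYP-D3(BJ)/def2-SVP in the gas phase and the energies are given in electronic energy, unless something else is named; a barrier is counted from the separated molecules. The calculation finds a 14.1 kcal/mol barrier in electronic energy above the separated molecules at ωB97M-V/def2-TZVP//B3LYP-D3(BJ)/def2-SVP in the gas phase. With zero-point energy, the step shows a 15.7 kcal/mol barrier in electronic energy with zero-point energy above the separated molecules at ωB97M-V/def2-TZVP//B3LYP-D3(BJ)/def2-SVP in the gas phase. As an enthalpy, the same saddle point stands at a 14.9 kcal/mol barrier in enthalpy above the separated molecules at ωB97M-V/def2-TZVP//B3LYP-D3(BJ)/def2-SVP in the gas phase.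

The activation quantity that enters a rate constant in transition-state theory is the difference between the saddle point and the starting molecules at a given temperature and standard state, with all thermal terms included.

The first figure of this kind is a 28.7 kcal/mol barrier in free energy (harmonic, 1 atm) above the separated molecules at ωB97M-V/def2-TZVP//B3LYP-D3(BJ)/def2-SVP in the gas phase. The treatment of the low modes then yields a 28.9 kcal/mol barrier in free energy (low modes after Grimme, 1 atm) above the separated molecules at ωB97M-V/def2-TZVP//B3LYP-D3(BJ)/def2-SVP in the gas phase. A change of standard state gives a 26.9 kcal/mol barrier in free energy (harmonic, 1 M) above the separated molecules at ωB97M-V/def2-TZVP//B3LYP-D3(BJ)/def2-SVP in the gas phase with harmonic modes. With both changes in place, the figure is a 27.1 kcal/mol barrier in free energy (low modes after Grimme, 1 M) above the separated molecules at ωB97M-V/def2-TZVP//B3LYP-D3(BJ)/def2-SVP in the gas phase.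

The geometries can stay while the method of the energy changes. On that footing, the barrier in electronic energy above the separated molecules in the gas phase, always with the saddle point and the minima on both sides as optimised at B3LYP-D3(BJ)/def2-SVP, comes to 6.6 kcal/mol at B3LYP-D3(BJ)/def2-SVP, 15.3 kcal/mol at B3LYP/6-31G(d), 12.3 kcal/mol at B3LYP-D3(BJ)/def2-TZVP, 12.3 kcal/mol at ωB97X-D/6-311+G(d,p) and 14.1 kcal/mol at ωB97M-V/def2-TZVP. Counted against the geometry's own level, in electronic energy in the gas phase, the change from B3LYP-D3(BJ)/def2-SVP to B3LYP/6-31G(d)//B3LYP-D3(BJ)/def2-SVP raises the barrier, counted from the separated molecules, by 8.7 kcal/mol. For the remaining two levels, in electronic energy in the gas phase, the change from B3LYP-D3(BJ)/def2-SVP to B3LYP-D3(BJ)/def2-TZVP//B3LYP-D3(BJ)/def2-SVP raises the barrier, counted from the separated molecules, by 5.8 kcal/mol, and in electronic energy in the gas phase, the change from B3LYP-D3(BJ)/def2-SVP to ωB97X-D/6-311+G(d,p)//B3LYP-D3(BJ)/def2-SVP raises the barrier, counted from the separated molecules, by 5.8 kcal/mol.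

Going from the gas phase to a conductor-like polarizable continuum model of toluene at B3LYP-D3(BJ)/def2-SVP, in electronic energy, raises the barrier, counted from the separated molecules, by 2.7 kcal/mol, while going from the gas phase to the SMD (solvation model based on density) continuum model of toluene at B3LYP-D3(BJ)/def2-SVP, in electronic energy, raises the barrier, counted from the separated molecules, by 1.6 kcal/mol. Going from the gas phase to a conductor-like polarizable continuum model of acetonitrile at B3LYP-D3(BJ)/def2-SVP, in electronic energy, raises the barrier, counted from the separated molecules, by 5.0 kcal/mol, while going from the gas phase to the SMD (solvation model based on density) continuum model of acetonitrile at B3LYP-D3(BJ)/def2-SVP, in electronic energy, raises the barrier, counted from the separated molecules, by 4.2 kcal/mol.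

Beyond the saddle point lies the ring. The calculation arrives at a reaction energy in electronic energy between the minima at the two ends of the path at B3LYP-D3(BJ)/def2-SVP in the gas phase that comes to -30.5 kcal/mol. The step closes with a reaction energy in electronic energy between the minima at the two ends of the path at ωB97M-V/def2-TZVP//B3LYP-D3(BJ)/def2-SVP in the gas phase that comes to -33.7 kcal/mol.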